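`c1ccc(O[C@@H:8]([O:5][CH:1]=[CH2:9])[CH:2]=[CH2:3])cc1`

C8 of the reactant is an acetal carbon, drawn as a stereocentre, and it bears four different groups: a hydrogen, an unsubstituted phenoxy group, the oxygen O5, and a vinyl group built from C2 and C3. O5 links C8 to a second vinyl group, built from C1 and C9, and this oxygen with its vinyl group forms an enol ether. C1 and C2 each carry one hydrogen, while C3 and C9 are unsubstituted methylene ends. The step as drawn is `c1ccc(O[C@@H:8]([O:5][CH:1]=[CH2:9])[CH:2]=[CH2:3])cc1>>c1ccc(O/[CH:8]=[CH:2]/[CH2:3][CH2:9][CH:1]=[O:5])cc1`. As drawn, from left to right, this step is a Claisen-type [3,3]-sigmatropic rearrangement of an allyl vinyl or allyl aryl ether, sulfide or amine. The reacting atoms make up a chain that runs C9, C1, O5, C8, C2, C3, with a carbon-carbon double bond near each end and the O5-C8 bond at its centre. The two methylene ends are the atoms that meet: the C9-C3 bond forms, and the O5-C8 bond breaks. The C1-O5 bond rises to a double bond, and the C8-C2 bond rises to a double bond. The C9-C1 bond drops to a single bond, and the C2-C3 bond drops to a single bond. At the saddle point the reacting atoms form a ring of six atoms, with the shape of a chair. New in the product are an aldehyde group at C1 and an enol ether double bond between C8 and C2, drawn trans, with the phenoxy group on C8, which is no longer a stereocentre. The new C9-C3 bond joins these two functions through two methylene groups. Geometries from B3LYP-D3(BJ)/def2-SVP; on them electronic energies in the gas phase, barriers from the reactant at its lowest located minimum. From M06-2X/def2-TZVP to ωB97M-V/def2-TZVP this step's barrier goes from 32.7 kcal/mol to 31.6 kcal/mol: by -1.1 kcal/mol. The class's own record, 2,091 steps computed alike: a median move of -1.1 kcal/mol, eight of ten from -1.6 kcal/mol to -0.2 kcal/mol: this step lies inside that span. In eight of ten or more of these steps the class's median, added to the barrier at M06-2X/def2-TZVP, gave the barrier at ωB97M-V/def2-TZVP to within 0.9 kcal/mol: on a next step of the class computed alike allow for that much. Held against this step: the sum, 31.6 kcal/mol, lies 0.0 kcal/mol from the barrier at ωB97M-V/def2-TZVP, 31.6 kcal/mol: inside the allowance.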